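`O=[C:9]1[O:7][CH2:4][C@H:8]1OC(F)(F)F>>O=[C:9]=[O:7].FC(F)(F)O[CH:8]=[CH2:4]`

`O=[C:9]1[O:7][CH2:4][C@H:8]1c1ccccn1>>O=[C:9]=[O:7].c1ccc([CH:8]=[CH2:4])nc1`

As drawn, from left to right, either reaction is a loss of carbon dioxide from a beta-lactone ([2+2] cycloreversion to an alkene).

One change separates the two structures: the group on C8. In the trifluoromethoxy member that group is a trifluoromethoxy group, bound to C8 through its oxygen. In the 2-pyridyl member it is a pyridine ring, bound to C8 through the ring carbon next to the ring nitrogen.

Everything else in the drawing is shared. Each reactant is a beta-lactone, a four-membered ring of three carbons and one oxygen, with a carbonyl group as one of the ring positions. Going round the ring: C9 is the carbonyl carbon, O7 the ring oxygen, C4 a methylene, and C8 a stereocentre with one hydrogen, bonded back to C9.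

Two bonds break, C8-C9 and C4-O7, which are opposite sides of the ring. No new pair of atoms becomes bonded. C8-C4 rises to a double bond, and so does O7-C9. The varied group therefore sits directly on a reacting atom, one that loses a ring bond.

The products are carbon dioxide, made of C9 and its two oxygens, and an alkene with a terminal methylene at C4 and the varied group on C8.

The kind of energy and the medium stay the same throughout: electronic energy, in the gas phase; for either member a barrier is the height above the reactant at its lowest located minimum; no lower barrier is named where the two lie within 1.0 kcal/mol; one set of geometries, from B3LYP-D3(BJ)/def2-SVP, serves both levels.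

At B3LYP-D3(BJ)/def2-SVP, the trifluoromethoxy member has a barrier of 43.1 kcal/mol and the 2-pyridyl member one of 36.6 kcal/mol; the gap is 6.5 kcal/mol, and the lower barrier is the 2-pyridyl member's.

The trifluoromethoxy member comes to a barrier of 47.6 kcal/mol at ωB97M-V/def2-TZVP, the 2-pyridyl member to one of 41.2 kcal/mol; the 2-pyridyl member's is the lower by 6.4 kcal/mol.

From B3LYP-D3(BJ)/def2-SVP to ωB97M-V/def2-TZVP the trifluoromethoxy member's barrier moves by +4.5 kcal/mol and the 2-pyridyl member's by +4.6 kcal/mol; with its sign, as the 2-pyridyl member's barrier less the trifluoromethoxy member's, the gap reads -6.5 kcal/mol and then -6.4 kcal/mol: a move of 0.1 kcal/mol.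

Among 196 counted pairs that 106 reactions of the class form, a single barrier moves by a median of 6.1 kcal/mol, the gap of a pair by a median of 0.8 kcal/mol, signs left aside; eight of ten gaps stay within 2.0 kcal/mol; among the 151 pairs with a called gap at B3LYP-D3(BJ)/def2-SVP the order is the same at ωB97M-V/def2-TZVP for 119, the other way round for 4 and too close to call for 28; this pair is among those counted.

With a further pair of the class in view, the gap at B3LYP-D3(BJ)/def2-SVP carries over to ωB97M-V/def2-TZVP as it is, within 2.0 kcal/mol in eight cases of ten; a single barrier is another matter: its median move, 6.1 kcal/mol, is at least twice the gap's, 0.8 kcal/mol; these numbers leave aside how near either level comes to the truth.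

This pair's own move of the gap, 0.1 kcal/mol, lies within the 2.0 kcal/mol that covers eight cases of ten; the pair's order holds: the 2-pyridyl member has the lower barrier at B3LYP-D3(BJ)/def2-SVP and at ωB97M-V/def2-TZVP.

How often such an estimate holds was counted on some computed cases of the class; for further cases it may hold less often.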